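`COC[C:4]#[N+:3][S-:7].CS[CH:2]=[CH2:5]>>COC[C:4]1=[N:3][S:7][CH2:5][C@@H:2]1SC`

`Fc1ccccc1[C:4]#[N+:3][S-:7].CS[CH:2]=[CH2:5]>>CS[C@@H:2]1[C:4](c2ccccc2F)=[N:3][S:7][CH2:5]1`

As drawn, from left to right, either reaction is a 1,3-dipolar cycloaddition of a nitrile sulfide to an alkene.

Same in both reactions: the alkene partner and the reacting core. The alkene is methyl vinyl sulfide, with C2 carrying the methylthio group and one hydrogen, and C5 a terminal methylene. The other partner is a nitrile sulfide: an open chain of C4, N3 and S7, drawn with a triple bond between C4 and N3, a formal plus on N3 and a formal minus on S7. Two bonds form, C4-C2 and S7-C5, and no bond breaks as drawn. C2-C5 drops to a single bond. C4-N3 is triple in the nitrile sulfide and double in the product.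

The one change is the group on C4. The methoxymethyl member has a methoxymethyl group there, attached through its methylene carbon. The 2-fluorophenyl member has a benzene ring there, with fluorine on the ring carbon next to the one attached to C4. Either way the group sits directly on C4, an atom that takes a new bond.

Each product is a neutral five-membered ring of C4, N3, S7, C5 and C2. The methylthio group stays on C2, drawn as a stereocentre, and the varied group stays on C4.

Each structure is the one optimised in the gas phase, with the solvent model added by a single-point calculation; the barriers are given in electronic energy, all of them at B3LYP-D3(BJ)/def2-SVP; the zero of both barriers is the separated molecules; at 1.0 kcal/mol or less a gap counts as too close to call.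

In the gas phase the barrier is 4.3 kcal/mol for the methoxymethyl member and 6.1 kcal/mol for the 2-fluorophenyl member; between the two lies a gap of 1.8 kcal/mol, the methoxymethyl member being the lower.

The barriers in a conductor-like polarizable continuum model of acetonitrile are 7.5 kcal/mol for the methoxymethyl member and 9.6 kcal/mol for the 2-fluorophenyl member; between the two lies a gap of 2.1 kcal/mol, the methoxymethyl member being the lower.

The change from the gas phase to the conductor-like model of acetonitrile moves the methoxymethyl member's barrier by +3.2 kcal/mol and the 2-fluorophenyl member's by +3.5 kcal/mol; with its sign, as the 2-fluorophenyl member's barrier less the methoxymethyl member's, the gap reads +1.8 kcal/mol and then +2.1 kcal/mol: a move of 0.3 kcal/mol.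

For the 522 pairs counted in this class, which 364 reactions make up, the same change of medium moves a barrier by 2.9 kcal/mol in the median and a pair's gap by 0.6 kcal/mol, sizes without sign; eight of ten gaps move by 1.2 kcal/mol or less; the order that is called in the gas phase, in 284 pairs, stands in the conductor-like model of acetonitrile in 235, is turned round in 1 and is too close to call in 48; this pair is among those counted.

If a further pair of this class is in question, what the gap is in the gas phase serves as the estimate in the conductor-like model of acetonitrile, and eight of ten stay within 1.2 kcal/mol of that; a single barrier is another matter: its median move, 2.9 kcal/mol, is at least twice the gap's, 0.6 kcal/mol; these numbers leave aside how near the continuum model comes to the truth.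

Here the gap moves by 0.3 kcal/mol, which is within the allowance of 1.2 kcal/mol; the methoxymethyl member has the lower barrier in the gas phase and in the conductor-like model of acetonitrile alike: the order holds.

How often such an estimate holds was counted on some computed cases of the class; for further cases it may hold less often.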